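`C=CC[N:4]=[N+:8]=[N-:5].COCC[C:3]#[CH:1]>>C=CC[n:4]1[n:8][n:5][c:3](CCOC)[cH:1]1`

`C=CC[N:4]=[N+:8]=[N-:5].FC[C:3]#[CH:1]>>C=CC[n:4]1[n:8][n:5][c:3](CF)[cH:1]1`

The pair shown is made of two reactions of a single class: from left to right as drawn, a 1,3-dipolar cycloaddition of an azide to an alkyne each time.

One group separates the two reactions: the methylene carbon bonded to C3 carries a methoxymethyl group in the methoxymethyl member and a fluorine atom in the fluoro member. The left-hand side of each reaction holds two molecules. One of them is allyl azide in both members, with the allyl group on N4, N8 in the middle of the azide chain and N5 at its end. The other is a terminal alkyne, in which C1 is the carbon bearing hydrogen and C3 the inner carbon of the triple bond. The right-hand side of each reaction holds one molecule, built around a five-membered ring of three nitrogen atoms and two carbon atoms. In both members the right-hand side has two new bonds, N4-C1 and N5-C3, and no bond of the left-hand side is gone. On the left-hand side the methylene carbon is attached to the alkyne at C3, and on the right-hand side to the ring at C3, so the changed group stands one atom removed from C3 on both sides.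

Reaction energies are ranked with their signs, the more negative being the lower, and not ranked at 1.0 kcal/mol or less apart; right-hand side less left-hand side, taken between the separate, relaxed molecules of the two sides: that is either member's reaction energy; structures are not part of the comparison: reactants and products are those optimised at B3LYP-D3(BJ)/def2-SVP for both levels; the four reaction energies are electronic energies, computed for the gas phase.

For the reaction energy at B3LYP/def2-SVP the calculation returns -70.1 kcal/mol for the methoxymethyl member and -72.7 kcal/mol for the fluoro member, so that the fluoro member lies 2.6 kcal/mol lower.

The methoxymethyl member's reaction energy at B3LYP-D3(BJ)/def2-SVP amounts to -76.7 kcal/mol, the fluoro member's to -77.5 kcal/mol; with a difference of 0.8 kcal/mol no lower member is named.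

The difference, the fluoro member's reaction energy less the methoxymethyl member's, is what a formal exchange would cost or give: the fluoro member's reaction forwards together with the methoxymethyl member's backwards.

The methoxymethyl member's reaction energy shifts by -6.6 kcal/mol between B3LYP/def2-SVP and B3LYP-D3(BJ)/def2-SVP; the fluoro member's shifts by -4.8 kcal/mol; the difference reads -2.6 kcal/mol at B3LYP/def2-SVP and -0.8 kcal/mol at B3LYP-D3(BJ)/def2-SVP and so changes by 1.8 kcal/mol.

From 327 reactions of this class 420 pairs were formed and counted: this change of level shifts a reaction energy by 6.4 kcal/mol and the difference within a pair by 0.5 kcal/mol, median sizes; in eight pairs out of ten the difference changes by at most 1.0 kcal/mol; a lower member can be named at B3LYP/def2-SVP in 267 pairs: at B3LYP-D3(BJ)/def2-SVP the same member is lower in 229, the other in 3, and the call is too close in 35; this pair is part of that count.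

On a further pair from this class, take the difference as it stands at B3LYP/def2-SVP and use that value at B3LYP-D3(BJ)/def2-SVP: eight pairs out of ten stay within 1.0 kcal/mol; of the 267 ranked pairs the ranking survives in 229; single reaction energies are shifted at least twice as much, 6.4 kcal/mol against 0.5 kcal/mol in the median; the 1.0 kcal/mol reflects how the differences scatter, not how accurate either level is.

Held against that rule, this pair's difference changes by 1.8 kcal/mol, outside the rule's 1.0 kcal/mol; the fluoro member lies lower at B3LYP/def2-SVP, while at B3LYP-D3(BJ)/def2-SVP no lower member can be named.

How often such an estimate holds was counted on some computed cases of the class; for further cases it may hold less often.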